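The reaction as drawn is `CC(C)(C)OC(C)(C)[CH:8]=[O+:6][BH3-:3]>>CC(C)(C)OC(C)(C)[CH2:8][O:6][BH2:3]`. The formyl carbon C8 bears one hydrogen and stands on a saturated carbon that carries two methyl groups and a tert-butoxy group, the latter attached through its ether oxygen. The neighbouring atom O6, the carbonyl oxygen of this aldehyde, is doubly bonded to C8, and its second neighbour is the boron atom B3. B3 bears three hydrogens, H3 among them. The drawing of the reactant places a formal positive charge on O6 and a formal negative charge on B3; the molecule as a whole is neutral, a borane held through boron on the aldehyde oxygen. In this step H3 passes from boron to the formyl carbon: the B3-H3 bond breaks, the H3-C8 bond forms, and C8-O6 drops to a single bond. What is new in the product is a methylene carbon at C8, now bearing two hydrogens, an uncharged oxygen at O6, and an uncharged boron at B3 that bears two hydrogens.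

A card (the numbers of one class's reactions, counted together) of this reaction's class rests on 44 reactions that we have computed ourselves; each is, as drawn, a hydride shift from boron to carbon in the Lewis adduct of a borane and a carbonyl compound; they all start from the adduct of formaldehyde, an aldehyde whose formyl group stands on a saturated carbon, methyl glyoxylate, or a ketone, and borane or dimethylborane, and have their barrier counted from that adduct, not from the free reactants. The level is ωB97M-V/def2-TZVP//B3LYP-D3(BJ)/def2-SVP in the gas phase, the energies are electronic, and a barrier counts from the minimum at the reactant end of the path. On the card the middle eight tenths of the barriers run from 11.0 kcal/mol to 14.8 kcal/mol, around a median of 13.2 kcal/mol. On its own members, one left out at a time, the card's estimate errs by 1.1 kcal/mol on the mean and stays within two kcal/mol for 82% of them. This reaction's own estimate, made without it, is 13.2 kcal/mol. This reaction's calculated barrier is 15.4 kcal/mol. The range of eight in ten of the card's barriers has this one over its upper end. The estimate missed by 2.2 kcal/mol, too low; that is larger than the card's mean error of 1.1 kcal/mol. At the saddle point, H3-C8: between 1.95 Å and 2.12 Å in eight of ten of the card's reactions, 2.06 Å by the card's estimate, 2.00 Å in the calculation; B3-H3: between 1.24 Å and 1.26 Å in eight of ten of the card's reactions, 1.24 Å by the card's estimate, 1.25 Å in the calculation.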